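Start with what you can read off the drawing, and here it is in front of you: `COCC(=O)[N:3]1[CH:7]=[CH:8][CH2:1]1>>COCC(=O)/[N:3]=[CH:7]/[CH:8]=[CH2:1]`. On the left you have a ring of four atoms. What sits on it? N3 carries the methoxyacetyl group. Next to N3 stand C1, a methylene carbon, and C7, which shares the ring's double bond with C8. On the right the ring is gone, and the same acyl group sits on an open chain. As drawn, from left to right, this step is a ring opening of N-acyl-2-azetines to N-acyl-1-azadienes.

Which bonds change? N3-C1 breaks. N3-C7 rises to a double bond, C8-C1 rises to a double bond, and C7-C8 drops to a single bond.

Now you have three questions to put. How high is the barrier to this opening? From where do you count it? And what becomes of the number when you change the level and keep the geometries?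

Any answer needs a convention: unless something else is named, barriers are counted from the reactant at its lowest located minimum and given in electronic energy, in the gas phase, at ωB97M-V/def2-TZVP//B3LYP-D3(BJ)/def2-SVP. For this ring, the calculation finds a barrier of 37.2 kcal/mol in electronic energy above the reactant at its lowest located minimum at ωB97M-V/def2-TZVP//B3LYP-D3(BJ)/def2-SVP in the gas phase.

What about the minimum at the reactant end of the path, a starting point of its own? Counting from that point, you get a barrier of 37.2 kcal/mol in electronic energy above the minimum at the reactant end of the path at ωB97M-V/def2-TZVP//B3LYP-D3(BJ)/def2-SVP in the gas phase.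

Next, hold the structures still and vary the level. With the saddle point and the minima on both sides kept as optimised at B3LYP-D3(BJ)/def2-SVP, the barrier in electronic energy above the reactant at its lowest located minimum in the gas phase comes to 35.8 kcal/mol at B3LYP-D3(BJ)/def2-SVP, 32.8 kcal/mol at B3LYP-D3(BJ)/def2-TZVP, 39.0 kcal/mol at M06-2X/def2-TZVP and 37.2 kcal/mol at ωB97M-V/def2-TZVP.

How does each shift look against the level of the geometry itself? Take the basis set step within one functional. Going from B3LYP-D3(BJ)/def2-SVP to B3LYP-D3(BJ)/def2-TZVP//B3LYP-D3(BJ)/def2-SVP, in electronic energy in the gas phase, lowers the barrier, counted from the reactant at its lowest located minimum, by 3.0 kcal/mol. And the change of functional as well as basis set? Going from B3LYP-D3(BJ)/def2-SVP to M06-2X/def2-TZVP//B3LYP-D3(BJ)/def2-SVP, in electronic energy in the gas phase, raises the barrier, counted from the reactant at its lowest located minimum, by 3.2 kcal/mol.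

Where does the step lead, then? The opening has a -7.9 kcal/mol reaction energy in electronic energy between the minima at the two ends of the path at B3LYP-D3(BJ)/def2-SVP in the gas phase. The step has a -7.2 kcal/mol reaction energy in electronic energy between the minima at the two ends of the path at ωB97M-V/def2-TZVP//B3LYP-D3(BJ)/def2-SVP in the gas phase.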